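Two bonds have to form and two have to break in `Cc1ccc([NH2+:4][BH3-:9])cc1.C[CH:8]=[O:2]>>Cc1ccc([NH:4][BH2:9])cc1.C[CH2:8][OH:2]`: H4-O2 and H9-C8 form, H4-N4 and B9-H9 break. The step drawn here, read from left to right, is a transfer of two hydrogens from an amine borane to a carbonyl group.

Look at the left side. N4 carries a para-methylphenyl ring, H4 and a formal positive charge, and its neighbour B9 carries H9 and a formal negative charge. The carbonyl partner offers C8, which bears a methyl group and a hydrogen, and O2. On the right side the former H4 sits on O2, the former H9 sits on C8, and C8-O2 drops to a single bond. N4 and B9 stay joined, and neither carries a formal charge any more. Ethanol stands beside the neutral boron-nitrogen compound.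

How high is the saddle point between these two ends? And when a chemist says "the barrier", which of several possible numbers is meant? First the ground rules: the level is ωB97M-V/def2-TZVP//B3LYP-D3(BJ)/def2-SVP in the gas phase and the energies are given in electronic energy, unless something else is named; a barrier is counted from the complex of the two partners. Under those terms the calculation finds a barrier in electronic energy above the complex of the two partners at ωB97M-V/def2-TZVP//B3LYP-D3(BJ)/def2-SVP in the gas phase that comes to 15.3 kcal/mol.

Now take the corrections one at a time. Counting vibration at its zero point, the step has a barrier in electronic energy with zero-point energy above the complex of the two partners at ωB97M-V/def2-TZVP//B3LYP-D3(BJ)/def2-SVP in the gas phase that comes to 13.7 kcal/mol. For the method that supplied the geometries, going from electronic energy to electronic energy with zero-point energy at B3LYP-D3(BJ)/def2-SVP in the gas phase lowers the barrier, counted from the complex of the two partners, by 1.6 kcal/mol. Enthalpy comes next, and here the step shows a barrier in enthalpy above the complex of the two partners at ωB97M-V/def2-TZVP//B3LYP-D3(BJ)/def2-SVP in the gas phase that comes to 12.5 kcal/mol. On that same method, going from electronic energy to enthalpy at B3LYP-D3(BJ)/def2-SVP in the gas phase lowers the barrier, counted from the complex of the two partners, by 2.8 kcal/mol.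

Free energy is the next stop, where the step has a barrier in free energy (harmonic, 1 atm) above the complex of the two partners at ωB97M-V/def2-TZVP//B3LYP-D3(BJ)/def2-SVP in the gas phase that comes to 15.5 kcal/mol. For the method that supplied the geometries, going from electronic energy to free energy (harmonic, 1 atm) at B3LYP-D3(BJ)/def2-SVP in the gas phase moves the barrier, counted from the complex of the two partners, by 0.2 kcal/mol, which counts as about the same. A separate handling of the low modes gives a barrier in free energy (low modes after Grimme, 1 atm) above the complex of the two partners at ωB97M-V/def2-TZVP//B3LYP-D3(BJ)/def2-SVP in the gas phase that comes to 15.0 kcal/mol. A standard state is the agreed concentration of each dissolved species to which a free energy is referred. With that reference the harmonic route arrives at a barrier in free energy (harmonic, 1 M) above the complex of the two partners at ωB97M-V/def2-TZVP//B3LYP-D3(BJ)/def2-SVP in the gas phase that comes to 15.5 kcal/mol. The low-mode route on the same reference arrives at a barrier in free energy (low modes after Grimme, 1 M) above the complex of the two partners at ωB97M-V/def2-TZVP//B3LYP-D3(BJ)/def2-SVP in the gas phase that comes to 15.0 kcal/mol.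

How far does the height move when the method changes? Keeping the structures of the saddle point and of the minima on both sides as B3LYP-D3(BJ)/def2-SVP gave them, the barrier in electronic energy above the complex of the two partners in the gas phase is 11.0 kcal/mol at B3LYP-D3(BJ)/def2-SVP, 13.0 kcal/mol at B3LYP-D3(BJ)/6-31G(d), 12.9 kcal/mol at M06-2X/6-311+G(d,p), 8.0 kcal/mol at PBE0-D3(BJ)/def2-SVP and 15.3 kcal/mol at ωB97M-V/def2-TZVP. Taking the three middle entries in turn, set against B3LYP-D3(BJ)/def2-SVP, B3LYP-D3(BJ)/6-31G(d)//B3LYP-D3(BJ)/def2-SVP raises the barrier, counted from the complex of the two partners, by 2.0 kcal/mol, both in electronic energy in the gas phase. Then, set against B3LYP-D3(BJ)/def2-SVP, M06-2X/6-311+G(d,p)//B3LYP-D3(BJ)/def2-SVP raises the barrier, counted from the complex of the two partners, by 1.9 kcal/mol, both in electronic energy in the gas phase. And last, set against B3LYP-D3(BJ)/def2-SVP, PBE0-D3(BJ)/def2-SVP//B3LYP-D3(BJ)/def2-SVP lowers the barrier, counted from the complex of the two partners, by 3.0 kcal/mol, both in electronic energy in the gas phase.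

That leaves the other end of the path, where the two hydrogens have arrived on the carbonyl group. The step shows a reaction energy of -20.4 kcal/mol in electronic energy between the minima at the two ends of the path at B3LYP-D3(BJ)/def2-SVP in the gas phase. The path has a reaction energy of -20.8 kcal/mol in electronic energy between the minima at the two ends of the path at ωB97M-V/def2-TZVP//B3LYP-D3(BJ)/def2-SVP in the gas phase.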